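Take `C[C:3]1=[CH:10][CH2:4][S:8](=O)(=O)[CH2:1][CH:2]=[C:7]1c1ccc(F)cc1>>C/[C:3]([CH:10]=[CH2:4])=[C:7](\c1ccc(F)cc1)[CH:2]=[CH2:1].O=[S:8]=O`: how far along its path does the saddle point lie, and does this step go with others of its kind?

Start with the bonds that have to change. Two bonds break, C4-S8 and C1-S8. No bond forms between atoms that were apart in the reactant. Both broken bonds end at S8, the sulfur atom, which carries two doubly bonded oxygen atoms and leaves with them as sulfur dioxide. The reactant is a seven-membered ring of six carbon atoms and one sulfur atom. Going round it from S8, you meet C1, C2, C7, C3, C10 and C4, and then S8 again. The product beside sulfur dioxide is an open chain of those same six carbon atoms, in that same sequence.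

The step drawn here, read from left to right, is a cheletropic loss of sulfur dioxide from a 2,7-dihydrothiepine 1,1-dioxide to a hexa-1,3,5-triene whose middle double bond is cis along the chain.

In the triene that forms, the chain runs cis through the middle double bond, so the two other groups on that bond, one of them a methyl group, stand cis to each other; whether the bond is labelled E or Z depends only on the priority ranks of its groups.

Now follow the bonds along the carbon atoms. In the reactant the double bonds are C2-C7 and C3-C10, and C3-C7 is the single bond between them. C10-C3 drops to a single bond. C7-C2 drops to a single bond. C4-C10 rises to a double bond. C2-C1 rises to a double bond. C3-C7 rises to a double bond. Read along the chain, the drawn product has double bonds at C1, at the C3-C7 link in the middle, and at C4.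

Next, look at what sits on these atoms. C1 and C4, the two carbon atoms that lose the sulfur, are methylene carbons in the reactant, and each bears two hydrogen atoms and no other group. C2 and C10, their neighbours, each bear one hydrogen atom. C3, the neighbour of C10, carries a methyl group. C7, the neighbour of C2, carries a fluorophenyl group, with the fluorine para to the ring carbon joined to C7. The two sides of the ring differ as drawn: going from S8 through C1 and C2 you reach the aryl-bearing C7, and going through C4 and C10 you reach the methyl-bearing C3. The methyl group, the fluorophenyl group and the two oxygen atoms all keep their bonds throughout the step.

A bond's progress is the share made of its change in Wiberg bond order from end to end of the path; the energies, electronic, in the gas phase, at B3LYP-D3(BJ)/def2-SVP, count from the minimum at the reactant end of the path.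

The step has a barrier of 22.9 kcal/mol and a reaction energy of +16.3 kcal/mol.

The saddle point has C4-S8 at 2.29 Å (bond order 0.31) and C1-S8 at 2.52 Å (bond order 0.19).

On the mean the two breaking bonds have come 67% of their way at the saddle point; the 106 steps of its class computed alike show a median of 64%, eight of ten between 59% and 67%: this step lies at the upper edge of that span, within a point of its end.

Of these steps the half with a reaction energy of +12.3 kcal/mol or under has its saddle points at a median of 63%, the other half at 65%: 2 points apart, the less uphill half the less far along, but step by step the tie is weak (a correlation of +0.47 between reaction energy and progress; under +0.50): in this class the two halves do not part clearly; this step is of the more uphill half.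

Its class beside two others computed alike, in the order of their median reaction energies; each gives that median and the median of how far the bonds have come at the saddle points: 207 steps of the kind an addition of a singlet carbene to an alkyne (a cyclopropene forms): -55.8 kcal/mol, 27%; 511 steps of the kind a 1,3-dipolar cycloaddition of a sulfine (a thiocarbonyl oxide) to an alkene: -32.1 kcal/mol, 37%; this step's own class, 106 steps: +12.3 kcal/mol, 64%.

On a next step of this step's class allow for 5 points to either side of the class's median: eight of ten or more of its steps lie within that. With the geometries unchanged, a better level, ωB97M-V/def2-TZVP, gives this step a barrier of 40.0 kcal/mol and a reaction energy of +25.9 kcal/mol. At ωB97M-V/def2-TZVP the median reaction energy for this step's class would be about +22 kcal/mol in place of +12.3 kcal/mol. At ωB97M-V/def2-TZVP the median reaction energy for the 1,3-dipolar cycloaddition of a sulfine to an alkene would be about -28 kcal/mol in place of -32.1 kcal/mol.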